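The question is which bonds change in the step `F[C@@H:8]1[CH2:6][C:2](c2ccccc2)=[N:7]1>>F/[CH:8]=[N:7]/[C:2](c1ccccc1)=[CH2:6]` and how high its barrier stands.

On the left, C8 carries a fluorine atom and one hydrogen, and it is bonded to C6 and N7. C6 is a methylene group with two hydrogens and no other substituent. C2 carries the phenyl group and stands between C6 and N7, with a double bond to N7. N7 carries no substituent. These four atoms close a four-membered ring, so the fluorine and the phenyl group sit on the two ring carbons that are not neighbours. C8 is the one stereocentre of the reactant as drawn.

On the right the ring is gone. The same atoms form an open chain in the order C8, N7, C2, C6. C8 keeps its fluorine and its hydrogen, C2 keeps its phenyl group, and C6 is now a methylene end. As drawn, the fluorine and C2 stand on opposite sides of the double bond between C8 and N7, and C8 is no longer a stereocentre.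

Reading across the arrow, the link between C8 and C6 has no counterpart on the right, so C6-C8 breaks. No bond forms between atoms that were unbonded on the left. The other three changes are changes of bond order: C6-C2 rises to a double bond, N7-C8 rises to a double bond, and C2-N7 drops to a single bond. Over these four atoms the left side has one double bond and the right side has two. One molecule goes in and one comes out, so the step is a plain ring opening. What remains is the height of its barrier.

Each number in a solvent rests on single points at the gas-phase geometries, in electronic energy at B3LYP-D3(BJ)/def2-SVP, and is set against the gas phase; the barrier is counted from the minimum at the reactant end of the path; up to 0.5 kcal/mol counts as about the same. For this ring opening the calculation finds a barrier of 27.6 kcal/mol in the gas phase. In the conductor-like model acetonitrile raises the barrier by 1.1 kcal/mol and toluene raises it by 0.6 kcal/mol. In SMD acetonitrile raises the barrier by 2.3 kcal/mol and toluene raises it by 1.6 kcal/mol. The two continuum models part most for acetonitrile: SMD gives a barrier 1.2 kcal/mol higher than the conductor-like model. The charges are IAO charges. The labelled atoms are C8, which bears the fluorine, C6, the ring methylene, C2, which bears the phenyl group, and N7, the ring nitrogen, and at them C6-C8 breaks, C6-C2 rises to a double bond, N7-C8 rises to a double bond and C2-N7 drops to a single bond. Signs aside, the labelled atoms bear about as much charge at the transition state as at the reactant end of the path. Take 100 steps computed alike whose labelled atoms bear about as much charge, signs aside, at the transition state: acetonitrile in the conductor-like model lowers the barrier in 48 of them, leaves it about the same in 35 and raises it in 17; this step is among the 17 with the higher barrier; in SMD acetonitrile raises this step's barrier.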